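Which carbon of chloroacetylene ends up bonded to which carbon of this ylide, and how do the two ways of adding compare?

Let us start with what the drawing tells us. In the ylide `CC/[CH:2]=[N+:8](/C)[CH2-:4]` the two reacting ends are C2 and C4, and both are attached to N8. C2 carries an ethyl group and one hydrogen. C4 is a bare methylene with the formal negative charge, and N8 holds a methyl group and the formal positive charge. In the alkyne `Cl[C:7]#[CH:6]` the chlorine sits on C7, while C6 carries only a hydrogen.

Each end of the ylide must bond to one alkyne carbon, so two pairings are open. One path, called substituted carbon at unsubstituted carbon, is drawn like this: `CC/[CH:2]=[N+:8](/C)[CH2-:4].Cl[C:7]#[CH:6]>>CC[C@H:2]1[N:8](C)[CH2:4][C:7](Cl)=[CH:6]1`. Here C2-C6 and C4-C7 form, and a ring of five atoms closes to give `CC[C@@H:2]1[CH:6]=[C:7](Cl)[CH2:4][N:8]1C`, with the chlorine-bearing carbon attached to the methylene C4. The other path, called substituted carbon at substituted carbon, turns the alkyne end for end. There C2-C7 and C4-C6 form, giving `CC[C@H:2]1[C:7](Cl)=[CH:6][CH2:4][N:8]1C`, with the chlorine-bearing carbon attached to the ethyl-bearing C2.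

What should one expect from the structures alone? The forecaster reasoned, probably mistakenly, that the ethyl group would push electron density onto C2, making it the more nucleophilic end of the dipole; that end is more likely the methylene C4. It reasoned that the chlorine on C7 would draw the alkyne's empty orbital toward C6, making C6 the better accepting site. From these premises, the forecaster argued that the best orbital match should be C2 with C6. The forecaster expected that the substituted carbon at unsubstituted carbon path would have the lower barrier.

Unless something else is named, barriers are counted from the separated molecules and given in electronic energy, in the gas phase, at ωB97M-V/def2-TZVP//B3LYP-D3(BJ)/def2-SVP. The blind forecast that the substituted carbon at unsubstituted carbon path would have the lower barrier does not hold: the barrier in electronic energy above the separated molecules at ωB97M-V/def2-TZVP//B3LYP-D3(BJ)/def2-SVP in the gas phase on the substituted carbon at unsubstituted carbon path, 0.9 kcal/mol, and that on the substituted carbon at substituted carbon path, 0.7 kcal/mol, are about the same.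

Now let us follow each path to its transition state, where the reacting atoms form a ring of five atoms. The bond orders are of Wiberg's kind, in the IAO basis, at B3LYP-D3(BJ)/def2-SVP.

Begin with C2 meeting C6: C4-C7 at the transition state of the substituted carbon at unsubstituted carbon path, 2.56 Å, is shorter than C2-C6, 2.69 Å. Now look at how far these two bonds have come: C2-C6 has covered 13% of the way to its product bond order at the transition state of the substituted carbon at unsubstituted carbon path, and C4-C7 has covered 15% of the way to its product bond order. Setting those two figures side by side, C4-C7 and C2-C6 are about equally far along at the transition state of the substituted carbon at unsubstituted carbon path.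

Now turn the alkyne round and let C2 meet C7: C4-C6 at the transition state of the substituted carbon at substituted carbon path, 2.72 Å, is longer than C2-C7, 2.52 Å. For the progress of this pair of bonds, C2-C7 has covered 15% of the way to its product bond order at the transition state of the substituted carbon at substituted carbon path, and C4-C6 has covered 13% of the way to its product bond order. Here too, C2-C7 and C4-C6 are about equally far along at the transition state of the substituted carbon at substituted carbon path. As for where the saddle points lie, the transition state is early in both paths.

Now put the two barriers next to each other: the barrier in electronic energy above the separated molecules at ωB97M-V/def2-TZVP//B3LYP-D3(BJ)/def2-SVP in the gas phase of the substituted carbon at substituted carbon path and that of the substituted carbon at unsubstituted carbon path lie 0.2 kcal/mol apart, which counts as about the same. The substituted carbon at substituted carbon path and the substituted carbon at unsubstituted carbon path lie too close to name a winner.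

One further comparison of the barriers is worth seeing: the barrier in electronic energy above the separated molecules at B3LYP-D3(BJ)/def2-SVP in the gas phase on the substituted carbon at unsubstituted carbon path, -1.7 kcal/mol, and that on the substituted carbon at substituted carbon path, -2.2 kcal/mol, are about the same.

Finally, what about the two products? The reaction energy in electronic energy between the separate, relaxed molecules of the two sides at ωB97M-V/def2-TZVP//B3LYP-D3(BJ)/def2-SVP in the gas phase on the substituted carbon at unsubstituted carbon path, -94.1 kcal/mol, and that on the substituted carbon at substituted carbon path, -94.9 kcal/mol, are about the same.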